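Start with the ring, for my own later reference: at the saddle point of `O=[C:1](O)[O:5]O.C=[CH:8]C>>C=[C:8](C)[C:1](=O)O.O[OH:5]`, the ring of reacting atoms holds four atoms, C1, O5, H8 and C8. A carbon-carbon bond forms, a hydrogen-oxygen bond forms, a carbon-hydrogen bond breaks and a carbon-oxygen bond breaks: this pattern the step shares with the other members of its class, steps that start from two molecules, all from a public data set, all recomputed at one level. In the steps of one class the same bonds change and the same ones share an atom; the members have at most 10 non-hydrogen atoms. The left-hand reactant is a peroxy acid. Its C1 carries a doubly bonded oxygen, a hydroxyl group and O5, giving C1 three oxygen neighbours and no hydrogen. O5 has C1 on one side and a hydroxyl group on the other, through an oxygen-oxygen bond. C1-O5 is one of two single carbon-oxygen bonds at C1; the other goes to the hydroxyl group. The right-hand reactant is propene, with C8 as its middle carbon: C8 carries the methylene end through the double bond, the methyl group and H8. Four bonds change, two forming and two breaking. C1-O5 breaks and C8-C1 forms, with C1 exchanging an oxygen neighbour for a carbon one. C8-H8 breaks and H8-O5 forms. In the products, C8 bears the methylene end, the methyl group and C1, now a carboxylic acid carbon, which makes that molecule methacrylic acid. O5 bears the former H8 and its hydroxyl group, which makes the other molecule hydrogen peroxide. B3LYP-D3(BJ)/def2-SVP, gas phase, for energies, geometries and harmonic frequencies alike; in this class two molecules meet at the saddle point, and both barriers count from the separated molecules. Vibrations keep half a quantum each even at absolute zero: the zero-point energy; its change on the way to the saddle point goes into the barrier. This step's barrier is 65.6 kcal/mol in electronic energy and 63.0 kcal/mol with zero-point energy: a correction of -2.6 kcal/mol. 71 of this class's steps give a median correction of -3.0 kcal/mol; their middle four fifths span -4.0 kcal/mol to -2.1 kcal/mol; the step told here lies inside that range. Taking 3.0 kcal/mol off the electronic barrier of each of these steps gave the one with zero-point energy to within 1.0 kcal/mol in at least four cases in five: the margin to keep. Here: 65.6 kcal/mol less 3.0 kcal/mol leaves 62.6 kcal/mol, against 63.0 kcal/mol computed: 0.4 kcal/mol apart, inside the margin.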